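`CS[C:3](=[S:5])[O:1][CH2:4]/[CH:8]=[CH:2]/c1ccccn1`

Which bonds have to be made and broken? Look for S5-C2 and O1-C4 in the reaction as drawn: `CS[C:3](=[S:5])[O:1][CH2:4]/[CH:8]=[CH:2]/c1ccccn1>>CS[C:3]([S:5][C@H:2](c1ccccn1)[CH:8]=[CH2:4])=[O:1]`. As drawn, from left to right, this step is a [3,3] rearrangement of an O-allylic thiono compound to the S-allylic thiolo compound, drawn as one step. What is the reactant? C3 carries a methylthio group, a double bond to S5 and a single bond to O1. O1 carries a chain of three carbons: C4 is a methylene group, C8 and C2 share a double bond drawn trans, and C2 bears a pyridyl group through the ring carbon next to nitrogen. What changes? S5-C2 forms and O1-C4 breaks. C3-O1 rises to a double bond, while S5-C3 drops to a single bond. In the chain, C4-C8 rises to a double bond and C8-C2 drops to a single bond. What do you get? The product has a carbonyl group at C3, with O1 as its oxygen, and S5 links C3 to C2. C2 is a stereocentre as drawn, bearing hydrogen, the pyridyl group, S5 and C8, and C4 is the terminal methylene of a vinyl group. At the saddle point the reacting atoms form a ring of six atoms, in a boat shape. As its zero a barrier has the reactant at its lowest located minimum; nothing was optimised in a solvent model: the gas-phase geometries are kept, and the energy in such a model is computed on them as they are; one level serves throughout, B3LYP-D3(BJ)/def2-SVP, and the energies are electronic. This step's barrier is 24.7 kcal/mol in the gas phase and 23.3 kcal/mol in a conductor-like polarizable continuum model of toluene; that makes a shift of -1.4 kcal/mol. Looking at all 367 counted steps of this class, a median shift of -0.9 kcal/mol is found, and a span of -1.3 kcal/mol to -0.3 kcal/mol for eight of ten; this step belongs to those counted and lies below that span. With a further step of the class in view, the barrier in the gas phase less 0.9 kcal/mol serves as the estimate of the one in the conductor-like model of toluene, the margin being 0.6 kcal/mol, the span's greatest distance from the median; what the margin covers is the shift's spread among the counted steps, not a model's error; with 0.6 kcal/mol of margin on 0.9 kcal/mol, eight cases of ten share the sign of the shift, while its size runs from -1.3 kcal/mol to -0.3 kcal/mol. This step's barrier by the rule is 24.7 kcal/mol less 0.9 kcal/mol, which is 23.8 kcal/mol; computed in the conductor-like model of toluene, the barrier is 23.3 kcal/mol; the two lie 0.5 kcal/mol apart, inside the margin; without the 0.9 kcal/mol of the rule the gap is 1.4 kcal/mol; the margin goes by the span's longer side, so a step past the end that lies nearer the median may still be inside it.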